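Look first at what the forecaster saw: the structures, the list of bonds that change, the level of theory and the medium. No number of the calculation reached it, neither an energy nor a distance. Here is the step, with labels on the reacting atoms: `Brc1ccc([C@@H:10]2[CH2:3][C@H:7]3[CH:8]=[CH:6][C@@H:1]2[CH:11]=[CH:9]3)cc1>>Brc1ccc([CH:10]=[CH2:3])cc1.[cH:7]1[cH:8][cH:6][cH:1][cH:11][cH:9]1`. As drawn, from left to right, this step is a retro-Diels-Alder loss of an alkene from a bicyclooctadiene to an arene.

Read the drawing with me. C10 carries the bromophenyl group, and C3 is a bare methylene joined to it. The bonds C7-C3 and C1-C10 break. C10 and C3 leave as the alkene of a bromostyrene, and the carbons C1, C6, C8, C7, C9 and C11 remain as a benzene ring.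

What would you make of that, with only these drawings? Which bond should stretch further? The forecaster reasoned that the two bonds would be unequal. It reasoned that the bromophenyl group would spread the radical or partial charge developing at C10 into its ring. The forecaster thought that C3 would get no such help. The forecaster concluded that C1-C10 would be considerably longer than C7-C3 at the transition state.

How high should the barrier be? The forecaster argued that forming a benzene ring would give a large driving force, and that this would lower the barrier. It also reasoned that two carbon-carbon single bonds would still have to be broken to a large extent in a rigid frame. It expected the aryl group to help here too.

And the position of the transition state? The forecaster pictured both bonds stretching a good way. It expected the driving force to pull the transition state toward the reactant side. The forecaster concluded that the two effects would leave the position central.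

Now open the calculation. The saddle point has a single imaginary frequency of 563i cm-1, and along the path the bonds change in one stage. Take the methylene end of the bridge, where the optimised structures give C7-C3 measuring 1.57 Å at the reactant end of the path, then C7-C3 measuring 1.93 Å at the transition state. The forecast of 2.05 Å for C7-C3 was 0.12 Å too long, which counts as a hit. Go to the end with the bromophenyl group, and you find C1-C10 measuring 1.59 Å at the reactant end of the path, then C1-C10 measuring 2.28 Å at the transition state. On this bond, the forecast of 2.35 Å for C1-C10 was 0.07 Å too long, which counts as a hit. Side by side, C1-C10 at the transition state, 2.28 Å, is longer than C7-C3, 1.93 Å.

Next we need one definition: by bond order is meant the Wiberg bond order in the IAO basis, by charge the IAO charge, at B3LYP-D3(BJ)/def2-SVP. How far has each bond come, then? The bond order of C1-C10 at the transition state, 0.37, is smaller than that of C7-C3, 0.57. C7-C3 stands at 40% of its change in bond order at the transition state, and C1-C10 stands at 60% of its change in bond order. Look at the motion across the saddle: of the stretching of the two breaking bonds in the imaginary mode, C7-C3 makes up 69%. What about the remaining bonds? The saddle point has a C10-C3 bond order of 1.34 at the transition state, and around the ring you find a C6-C1 bond order of 1.23 and a C8-C6 bond order of 1.67. On average the two breaking bonds stand at 50% of their change in bond order. What does the transition state look like? The blind forecast that the transition state would be central holds: this is a central transition state.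

That leaves the height of the climb, and you need the convention for it: unless something else is named, an energy here is an electronic energy at ωB97M-V/def2-TZVP on geometries from B3LYP-D3(BJ)/def2-SVP in the gas phase, and a barrier is counted from the minimum at the reactant end of the path. How high is the climb? With the saddle point and the minima on both sides kept as optimised at B3LYP-D3(BJ)/def2-SVP, the barrier in electronic energy above the minimum at the reactant end of the path in the gas phase comes to 23.3 kcal/mol at B3LYP-D3(BJ)/def2-SVP, 23.2 kcal/mol at B3LYP-D3(BJ)/6-31G(d), 27.9 kcal/mol at M06-2X/def2-TZVP, 30.9 kcal/mol at ωB97X-D/def2-TZVP and 31.7 kcal/mol at ωB97M-V/def2-TZVP. The blind forecast of 33.0 kcal/mol for the barrier in electronic energy above the minimum at the reactant end of the path at ωB97M-V/def2-TZVP//B3LYP-D3(BJ)/def2-SVP in the gas phase was 1.3 kcal/mol too high, which counts as a hit.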